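Start with what is drawn on the board. You have a diene, `[CH2:3]=[CH:9]/[CH:8]=[CH:6]/Cl`, with chlorine on its end carbon C6 and no substituent on its other end, C3. Its partner is an aldehyde: `[O:2]=[CH:4]Cc1ccoc1` in one member, `CN(C)C(=O)C[CH:4]=[O:2]` in the other. What sits on the carbonyl carbon C4? In both members a methylene, and that methylene carries the one thing that changes: a 3-furyl ring in the first, a dimethylcarbamoyl group in the second. The varied group stands one atom away from C4, on an atom that gains no bond.

Here is the 3-furyl reaction with its atoms labelled: `Cl/[CH:6]=[CH:8]/[CH:9]=[CH2:3].c1cc(C[CH:4]=[O:2])co1>>Cl[C@H:6]1[CH:8]=[CH:9][CH2:3][O:2][C@@H:4]1Cc1ccoc1`. Two bonds form, C6-C4 and C3-O2, and the drawn product has a ring of six atoms. C8-C9 rises to a double bond, C6-C8 and C9-C3 drop to single bonds, and C4-O2 drops to a single bond.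

What would you look for in the structures alone? The forecaster judged the furyl ring to be mildly donating toward the carbonyl. It expected the amide carbonyl to withdraw electrons inductively and to make C4 more electrophilic. The forecaster reasoned that the methylene would insulate C4 and damp this effect. The dimethylcarbamoyl member should still have the lower barrier.

Here the level is ωB97M-V/def2-TZVP//B3LYP-D3(BJ)/def2-SVP in the gas phase, energies are told in electronic energy and a barrier is measured from the separated molecules, save where something else is named. The blind forecast that the dimethylcarbamoyl member would have the lower barrier holds: the barrier in electronic energy above the separated molecules at ωB97M-V/def2-TZVP//B3LYP-D3(BJ)/def2-SVP in the gas phase for the 3-furyl member, 24.7 kcal/mol, is higher than that for the dimethylcarbamoyl member, 22.5 kcal/mol. On the size of the gap, the blind forecast of 1.5 kcal/mol for the gap by which the dimethylcarbamoyl member would lie below the other, both barriers taken in electronic energy above the separated molecules at ωB97M-V/def2-TZVP//B3LYP-D3(BJ)/def2-SVP in the gas phase, came out 0.7 kcal/mol too small, which counts as a hit.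

What does the change do to the barrier, counted from one member to the other? The barrier in electronic energy above the separated molecules at ωB97M-V/def2-TZVP//B3LYP-D3(BJ)/def2-SVP in the gas phase of the 3-furyl member lies 2.2 kcal/mol above that of the dimethylcarbamoyl member.

Now to the transition states. Where do you look? At C4, the atom next to the changed methylene, where C6-C4 forms; then at O2, where C3-O2 closes the ring. By bond order is meant the Wiberg bond order in the IAO basis, by charge the IAO charge, at B3LYP-D3(BJ)/def2-SVP. Set side by side, the two members are about the same in the share of its change in bond order that C6-C4 has made, the share of its change in bond order that C3-O2 has made, the charge on C6, the charge on C3, the charge on C4 and the charge on O2, all at the transition state. And where does each saddle point sit on the path? The transition state is central in both members.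

Where does the step end? The reaction energy in electronic energy between the separate, relaxed molecules of the two sides at ωB97M-V/def2-TZVP//B3LYP-D3(BJ)/def2-SVP in the gas phase for the dimethylcarbamoyl member, -29.0 kcal/mol, and that for the 3-furyl member, -29.6 kcal/mol, are about the same.

Take, finally, the level used for the geometries, where the barrier in electronic energy above the separated molecules at B3LYP-D3(BJ)/def2-SVP in the gas phase for the dimethylcarbamoyl member, 15.5 kcal/mol, is lower than that for the 3-furyl member, 18.6 kcal/mol.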